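Groups first, the ones on either side of the moving bond. I start with `c12c(cnnc2n(cn1)CC)-c1[cH:7][c:8](-[c:1]2[cH:5]cc(c[c:4]2OC)C#N)[c:2](cc1)[F:6]`, case A, where C8-C1 joins the rings. Of the four atoms beside the axis of case A, C7 bears a hydrogen, C2 bears a fluorine, C5 bears a hydrogen and C4 bears a methoxy group. Now I draw `[c:16]1(c(OC)cc[cH:11][c:12]1-[c:15]1[cH:13]ccc([c:10]1[CH3:17])NC(c1nc2CCNCc2s1)=O)[F:18]`, case B, where C15-C12 joins the rings. Of the four atoms beside the axis of case B, C10 bears a methyl group, C13 bears a hydrogen, C16 bears a fluorine and C11 bears a hydrogen. I lay the drawings side by side. Here is what is alike. A single bond links a pair of six-membered aromatic rings. One ring has a fluorine and a hydrogen at its flanking carbons. The partner ring has a hydrogen and a substituent at its flanking carbons. Here is what differs. In case A the substituent joins its ring through oxygen. In case B it joins through carbon. Each shows the passage of two linked aromatic rings through one plane. I want that path for each molecule. Behind coordinates and energies stands OrbMol v2 (a neural network potential). I walk through case A first. At the saddle point C2 of case A faces C5 and C7 faces C4. Before the turn the twist of one ring against the other of case A is about 50°, at the transition state 0°, after the turn about 55°. Where C2 of case A passes C5, F6···H5 closes to 1.94 Å at the saddle point. I turn to case B and take the same walk. In the flat form of case B C10 lines up with C11, and C13 with C16. The twist of one ring against the other of case B goes from about 60° before the turn to 7° at the transition state and to about 90° after the turn. At the transition state, where C10 of case B meets C11, H17···H11 is down to 1.86 Å. I move to the other side of the ring pair. Where C13 of case B passes C16, the nearest approach is H13···F18 at 1.93 Å. Then I check the frame around the axis. At the transition state C15-C12 of case B comes to 1.51 Å; it is 1.49 Å before the turn and 1.49 Å after the turn. At the transition state the angle C13-C15-C12 of case B comes to 119°; it is 119° before the turn and 118° after the turn. I also read one torsion. The torsion C10-C15-C12-C16 of case B measures -171° in the transition state. I note where these values come from. The potential was built to copy ωB97M-V with def2-TZVPD. Now I turn to the energies. Gas-phase electronic energy is meant, measured from the starting form. I write down a barrier of 7.6 kcal/mol for case A and a barrier of 14.2 kcal/mol for case B. One starting conformer of each molecule was followed. I look at the end points next. The end minus the start of case A comes to 0.4 kcal/mol, and the two count as level. The second minimum of case B sits 1.2 kcal/mol above the first, and I note a barrier of 13.0 kcal/mol for the way back of case B. From case A to case B the barrier goes up by 6.6 kcal/mol. I go back to the drawings. Case A has a cyano group on the methoxy ring and a fused system of a five-membered and a six-membered ring on the fluorine ring. Case B has an amide on the methyl ring and a methoxy group on the fluorine ring. The molecules differ in more than the groups next to the axis. That leaves the search itself. A single way over the top was located for each molecule, and others may exist.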